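The bonds to be made can be read from `[CH:5]#[N+:1][CH2-:6].c1cc([C:9]#[CH:2])ccn1>>c1cc([C:9]2=[CH:2][CH:5]=[N:1][CH2:6]2)ccn1`: C5-C2 and C6-C9 form, and none is drawn as breaking. C5 and C6 end the three-atom chain of `[CH:5]#[N+:1][CH2-:6]`, with N1 between them bearing the positive charge and C6 the negative one. C2 and C9 are the alkyne carbons of `[CH:2]#[C:9]c1ccncc1`, and C9 carries the pyridine ring. The product `[CH:5]1=[N:1][CH2:6][C:9](c2ccncc2)=[CH:2]1` holds a new five-membered ring and no formal charge. In that ring C2-C9 is drawn double, where the alkyne has it triple, and N1-C5 likewise goes from triple to double. The step drawn here, read from left to right, is a 1,3-dipolar cycloaddition of a nitrile ylide to an alkyne.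

A sceptic asks next where the structures come from. The saddle point and the minima on both sides were optimised at B3LYP-D3(BJ)/def2-SVP, and every other level is a single point on those geometries. How high is the barrier at the geometry's own level? What do the other levels give for this same saddle point, and how far does each stand from the geometry's own number?

The level is B3LYP-D3(BJ)/def2-SVP in the gas phase and the energies are given in electronic energy, unless something else is named; a barrier is counted from the separated molecules. For the step as drawn, the calculation starts from a barrier of 4.1 kcal/mol in electronic energy above the separated molecules at B3LYP-D3(BJ)/def2-SVP in the gas phase. Strike the dispersion term from the energy and the result is a barrier of 9.7 kcal/mol in electronic energy above the separated molecules at B3LYP/def2-SVP//B3LYP-D3(BJ)/def2-SVP in the gas phase. Keeping the dispersion term and changing the basis set brings a barrier of 5.7 kcal/mol in electronic energy above the separated molecules at B3LYP-D3(BJ)/def2-TZVP//B3LYP-D3(BJ)/def2-SVP in the gas phase. A different functional on a different basis set returns a barrier of 6.1 kcal/mol in electronic energy above the separated molecules at M06-2X/6-311+G(d,p)//B3LYP-D3(BJ)/def2-SVP in the gas phase. The remaining level carries a barrier of 7.1 kcal/mol in electronic energy above the separated molecules at ωB97X-D/6-311+G(d,p)//B3LYP-D3(BJ)/def2-SVP in the gas phase.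

What separates the two sides of the step in energy? The geometry's own level yields a -93.9 kcal/mol reaction energy in electronic energy between the separate, relaxed molecules of the two sides at B3LYP-D3(BJ)/def2-SVP in the gas phase. Struck of its dispersion term, the energy comes to a -88.0 kcal/mol reaction energy in electronic energy between the separate, relaxed molecules of the two sides at B3LYP/def2-SVP//B3LYP-D3(BJ)/def2-SVP in the gas phase. The change of basis set brings a -88.5 kcal/mol reaction energy in electronic energy between the separate, relaxed molecules of the two sides at B3LYP-D3(BJ)/def2-TZVP//B3LYP-D3(BJ)/def2-SVP in the gas phase. The remaining two levels give a -94.0 kcal/mol reaction energy in electronic energy between the separate, relaxed molecules of the two sides at M06-2X/6-311+G(d,p)//B3LYP-D3(BJ)/def2-SVP in the gas phase and a -97.5 kcal/mol reaction energy in electronic energy between the separate, relaxed molecules of the two sides at ωB97X-D/6-311+G(d,p)//B3LYP-D3(BJ)/def2-SVP in the gas phase.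

Now the barrier again, and the size of each shift. What does the dispersion term do on its own? At B3LYP-D3(BJ)/def2-SVP, in electronic energy, the D3(BJ) dispersion term lowers the barrier, counted from the separated molecules, by 5.6 kcal/mol. And the change of basis set? Set against B3LYP-D3(BJ)/def2-SVP, B3LYP-D3(BJ)/def2-TZVP//B3LYP-D3(BJ)/def2-SVP raises the barrier, counted from the separated molecules, by 1.6 kcal/mol, both in electronic energy in the gas phase. Two levels remain to be measured in the same way. Set against B3LYP-D3(BJ)/def2-SVP, M06-2X/6-311+G(d,p)//B3LYP-D3(BJ)/def2-SVP raises the barrier, counted from the separated molecules, by 2.0 kcal/mol, both in electronic energy in the gas phase, and set against B3LYP-D3(BJ)/def2-SVP, ωB97X-D/6-311+G(d,p)//B3LYP-D3(BJ)/def2-SVP raises the barrier, counted from the separated molecules, by 3.0 kcal/mol, both in electronic energy in the gas phase.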